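Which bonds change when the two molecules in `C/[CH:4]=[N:9]/N.C[N:1](N)[CH3:6]>>C[CH:4]([N:9](N)[CH3:6])[N:1](C)N` react, and what barrier does this step have?

Start with the bonds to be made and broken: N1-C4 forms, C6-N9 forms, and C6-N1 breaks. Steps of two public data sets, computed anew, with the same pattern of forming, breaking and order-changing bonds between the same elements make up its class. Now take the two molecules one at a time. One of them, `C/[CH:4]=[N:9]/N`, is the hydrazone of acetaldehyde. Its carbon C4 carries a methyl group and one hydrogen and is joined by a double bond to N9, and N9 carries an amino group. The other, `C[N:1]([CH3:6])N`, is a hydrazine with two methyl groups on the same nitrogen. That nitrogen is N1, and it carries an amino group, the methyl carbon C6 and a second methyl group.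

C4 and N9, the two ends of the double bond, are the atoms that receive new partners. N1 attaches to C4, and the methyl carbon C6 passes from N1 to N9. C4-N9 drops to a single bond in the same step. No hydrogen changes its place, and each amino group stays on the nitrogen that carried it. The methyl group on C4 and the second methyl group on N1 also stay where they are. At the saddle point the reacting atoms N1, C4, N9 and C6 form a ring of four atoms. The product, `C[CH:4]([N:9]([CH3:6])N)[N:1](C)N`, has one carbon, C4, bearing the two nitrogens N1 and N9 beside its methyl group and its hydrogen, and N1 and N9 each bear one methyl group and one amino group.

Geometries from B3LYP-D3(BJ)/def2-SVP; on them electronic energies in the gas phase, barriers from the separated molecules. -8.5 kcal/mol: by so much this step's barrier moves from B3LYP/def2-SVP, 79.8 kcal/mol, to B3LYP-D3(BJ)/def2-SVP, 71.3 kcal/mol. That move has a median of -6.7 kcal/mol in its class (106 steps computed alike) and runs from -8.1 kcal/mol to -5.1 kcal/mol in eight of ten: this step lies under the lower end of that span. In eight of ten or more of these steps the class's median, added to the barrier at B3LYP/def2-SVP, gave the barrier at B3LYP-D3(BJ)/def2-SVP to within 1.6 kcal/mol: on a next step of the class computed alike allow for that much. For this step the sum is 73.1 kcal/mol and the barrier at B3LYP-D3(BJ)/def2-SVP 71.3 kcal/mol: 1.8 kcal/mol apart, outside the allowance; with nothing added the two barriers lie 8.5 kcal/mol apart; this step is one of the 106 steps counted.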